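The ring of atoms in which the bonds change can be picked out of the scheme `C/[N:5]=[N+:2](\C)[N-:8]C.C/[CH:4]=[CH:1]\C>>C[N:5]1[N:2](C)[N:8](C)[C@H:1](C)[C@@H:4]1C`: at the saddle point it holds five atoms, N5, N2, N8, C1 and C4.

As drawn, from left to right, this step is a 1,3-dipolar cycloaddition of an azimine to an alkene.

Take the azimine `C/[N:5]=[N+:2](\C)[N-:8]C` on its own. It is an open chain of three nitrogens, N5, N2 and N8, and each of them carries one methyl group. N5 is drawn double-bonded to N2. N2 carries the formal plus charge and N8 the formal minus charge, and a single bond joins these two as drawn. The chain is therefore drawn with two unlike ends: N5 as the doubly bonded end and N8 as the charged end, though the two are equivalent by resonance.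

The alkene `C/[CH:4]=[CH:1]\C` is a chain of four carbons with its double bond in the middle, between C4 and C1. Each of these two carbons bears one methyl group and one hydrogen, and the drawing puts the two methyl groups on the same side of the double bond.

Now connect the ends. N5 goes to C4 and N8 goes to C1, so two new bonds form, N5-C4 and N8-C1, and nothing is drawn as breaking. Both new bonds belong to the same step. The drawing shows two changes beside these: N5-N2 drops to a single bond, and C4-C1 drops to a single bond.

What comes out is the product `C[N:5]1[N:2](C)[N:8](C)[C@H:1](C)[C@@H:4]1C`, a saturated ring of three nitrogens and two carbons. Each nitrogen there has three single bonds, and the formal charges on N2 and N8 are gone. C1 is bonded to N8 and C4, and C4 is bonded to N5 and C1.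

What sits at the reacting atoms? Each of the five bears a methyl group. N5 and C4 each have one at the two ends of one new bond, and N8 and C1 each have one at the two ends of the other. N2, in the middle of the chain, bears the fifth. Beside their methyl groups, C1 and C4 bear one hydrogen each. The saddle point has the endo shape, with methyl as the reference group.

At B3LYP-D3(BJ)/def2-SVP in the gas phase: electronic energies, counted from the complex of the two partners; a bond's progress is the share made of its change in Wiberg bond order between the path's two ends.

This step's barrier is 14.8 kcal/mol and its reaction energy -25.9 kcal/mol.

At the saddle point N5-C4 measures 2.12 Å (bond order 0.40) and N8-C1 measures 2.12 Å (bond order 0.40).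

41%: so far, on the mean, the two forming bonds have come at the saddle point; over 227 steps of the class, computed alike, the median is 38%, and the middle eight tenths run from 33% to 41%: this step lies at the upper edge of that span, within a point of its end.

Halved at the median of their reaction energies, -29.2 kcal/mol, these steps show a median of 37% at the saddle points of the more downhill half and of 39% in the other half: in this class the bonds have come less far at the saddle points of the more downhill steps; this step is of the less downhill half.

Beside two other classes computed alike, from the most downhill on, each with its median reaction energy and the median of how far the bonds have come at its saddle points: a 1,3-dipolar cycloaddition of a nitrile imine to an alkyne, 163 steps: -107.9 kcal/mol, 15%; this step's class, 227 steps: -29.2 kcal/mol, 38%; a 1,3-dipolar cycloaddition of nitrous oxide to an alkene, 79 steps: +0.9 kcal/mol, 42%.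

Within 5 points of the median of this step's class: there lie eight of ten or more of its steps, and so much a next step of the class has to allow for; less far the more downhill that next step is. At the more reliable ωB97M-V/def2-TZVP the median reaction energy for the 1,3-dipolar cycloaddition of nitrous oxide to an alkene would be about -5 kcal/mol in place of +0.9 kcal/mol, so over half of the steps counted for it are downhill, not uphill.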